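How far along its path does the saddle point of this rearrangement lie, and how does that position compare with other steps of its kind?

Let us begin at the reactant end of the path, before any bond has started to change, and write the whole step as drawn: `C/[N:2]=[CH:1]/[O:6][c:7]1ccccn1>>C[N:2]([CH:1]=[O:6])[c:7]1ccccn1`.

As drawn, from left to right, this step is a Chapman rearrangement.

Take the left side slowly, atom by atom, starting from the methyl group. That methyl group sits on N2, and N2 is doubly bonded to C1. N2 carries no hydrogen and has just these two neighbours. C1 carries one hydrogen and is singly bonded to O6. O6 is in turn singly bonded to C7, so this oxygen links the carbon of the carbon-nitrogen double bond to an aromatic ring. That ring is a pyridine ring with six members, five carbons and one nitrogen. C7 is one of its carbons, and it stands right beside the ring nitrogen. Its other ring neighbour is a carbon bearing a hydrogen. No atom on this side carries a formal charge.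

Now look at the right side. The methyl group is still on N2, and the pyridine ring is still whole, with C7 still beside the ring nitrogen. N2 now carries three groups: the methyl group, C1 and the ring through C7. C1 still carries its hydrogen, and O6 is now bonded to C1 alone. The product is therefore a formamide, with a methyl group and a pyridine ring on its nitrogen, and again there is no formal charge anywhere.

Comparing the two sides gives the bond changes one at a time. The new bond C7-N2 forms. The bond C7-O6 breaks. O6-C1 rises to a double bond. C1-N2 drops to a single bond. One bond forms and one breaks, and the other two change their order. As drawn, C7 leaves O6 for N2 and takes the whole pyridine ring with it.

A bond's progress is the share made of its change in Wiberg bond order from end to end of the path; the energies, electronic, in the gas phase, at B3LYP-D3(BJ)/def2-SVP, count from the minimum at the reactant end of the path. This step's barrier is 38.9 kcal/mol and its reaction energy -24.9 kcal/mol. The saddle point has C7-N2 at 1.85 Å (bond order 0.48) and C7-O6 at 1.73 Å (bond order 0.53). At the saddle point the two forming and breaking bonds have come 45% of their way on the mean; its class, 111 steps computed alike, has a median of 46%, with eight of ten from 45% to 47%: this step lies at the lower edge of that span, within a point of its end. Up to a reaction energy of -18.7 kcal/mol, their median, these steps make up the more downhill half, with saddle points at a median of 46%; the other half at 46%: within a point of each other: in this class the two halves do not part; this step is of the more downhill half. Three classes, computed alike and ordered by their median reaction energies, each with that median and, behind it, the median of how far the bonds have come at its saddle points: 524 steps of the kind a 1,3-dipolar cycloaddition of a sulfine (a thiocarbonyl oxide) to an alkyne: -57.1 kcal/mol, 30%; this step's own class, 111 steps: -18.7 kcal/mol, 46%; 68 steps of the kind an ester pyrolysis (syn elimination of an acid from a carboxylic or carbonic ester): +9.2 kcal/mol, 53%. Within one point of the median of this step's class: there lie eight of ten or more of its steps, and so much a next step of the class has to allow for. At the more reliable ωB97M-V/def2-TZVP the median reaction energy for the 1,3-dipolar cycloaddition of a sulfine to an alkyne would be about -49 kcal/mol in place of -57.1 kcal/mol.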